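`CC[C:1](C)=[N+:8]=[N-:3].COC(=O)[CH:6]=[CH2:4]`

C1-C6 and N3-C4 are the two bonds that have to be made in `CC[C:1](C)=[N+:8]=[N-:3].COC(=O)[CH:6]=[CH2:4]>>CC[C@:1]1(C)[N:8]=[N:3][CH2:4][C@@H:6]1C(=O)OC`. The step drawn here, read from left to right, is a 1,3-dipolar cycloaddition of a diazo compound to an alkene.

The diazo compound `CC[C:1](C)=[N+:8]=[N-:3]` offers a chain of three atoms: C1, N8 and N3. C1 carries a methyl group and an ethyl group, has no hydrogen, and is doubly bonded to N8. N8 is the middle atom of the chain, bears the formal positive charge and is doubly bonded to N3. N3 is the open end of the chain and bears the formal negative charge. The alkene `COC(=O)[CH:6]=[CH2:4]` is methyl acrylate. Its double bond joins C6 and C4. C6 carries one hydrogen and the methyl ester group, and C4 is the methylene end with two hydrogens.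

The two ends of the chain meet the two ends of the alkene, so C1 forms a new bond to the ester-bearing C6, and N3 forms a new bond to the methylene end C4. No bond on the drawing breaks outright. C1-N8 drops to a single bond, and C6-C4 drops to a single bond. N8-N3 is drawn as a double bond on both sides of the arrow. At the saddle point the reacting atoms C1, N8, N3, C4 and C6 form a ring of five atoms, and the ester carbonyl group there is s-trans to the reacting C6-C4 double bond.

The product `CC[C@:1]1(C)[N:8]=[N:3][CH2:4][C@@H:6]1C(=O)OC` has a new ring of five atoms, with N8-N3 as its one double bond and no formal charges. C1 now bears the methyl group, the ethyl group, N8 and C6, and C6 bears the ester group, one hydrogen, C1 and C4. Both C1 and C6 are stereocentres as drawn.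

In this class two molecules meet at the saddle point; level, geometries and harmonic frequencies: B3LYP-D3(BJ)/def2-SVP, gas phase; both barriers count from the separated molecules. The energy that vibrations keep at absolute zero, the zero-point energy, differs between starting point and saddle point: that difference is added. A correction of +1.8 kcal/mol leads from 2.6 kcal/mol in electronic energy to 4.4 kcal/mol with zero-point energy. 641 reactions of the class are counted: their median correction is +1.6 kcal/mol, and four of five run from +1.2 kcal/mol to +2.0 kcal/mol. Among these reactions a correction of +1.6 kcal/mol brought the electronic barrier to the one with zero-point energy, within a margin of 0.4 kcal/mol, in at least four cases in five. This reaction's own sum, 4.2 kcal/mol, misses the computed 4.4 kcal/mol by 0.2 kcal/mol: inside the margin.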